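Here is the step as drawn, and keep your eye on which groups sit on the reacting atoms: `CC[C:9]1=[C:5](C(F)(F)F)[C@H:8]2CC[C@@H:3]1[C:4]2=[O:2]>>CC[C:9]1=[CH:3]CC[CH:8]=[C:5]1C(F)(F)F.[C-:4]#[O+:2]`. What do you see on the left? C9 carries an ethyl group and C5 carries a trifluoromethyl group, and these two carbons share the ring double bond. Next to C5 stands C8, next to C9 stands C3, and each of C8 and C3 is a bridgehead carbon with one hydrogen. Three links join those bridgeheads: the pair C5 and C9, a chain of two methylene groups, and the one-atom bridge C4, the carbonyl carbon, with O2 on it.

What do you see on the right? There is a six-membered ring with the ethyl group still on C9 and the trifluoromethyl group still on C5, and there is a free molecule of carbon monoxide, drawn with a negative charge on C4 and a positive charge on O2.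

Which bonds must change? C8-C4 breaks and C3-C4 breaks in the same step, and that frees the carbonyl carbon with its oxygen. Two bonds break and none forms. C4-O2 rises to a triple bond as drawn. In the remaining ring the double bond shifts: C5-C9 drops to a single bond, C8-C5 rises to a double bond, and C9-C3 rises to a double bond. The two methylene groups stay between C3 and C8, as they were.

How high is the barrier to losing the carbonyl bridge?

Each number in a solvent rests on single points at the gas-phase geometries, in electronic energy at B3LYP-D3(BJ)/def2-SVP, and is set against the gas phase; the barrier is counted from the minimum at the reactant end of the path; up to 0.5 kcal/mol counts as about the same. For this loss of carbon monoxide the calculation finds a barrier of 34.9 kcal/mol in the gas phase. Acetonitrile raises the barrier by 1.9 kcal/mol in the conductor-like model and raises it by 3.0 kcal/mol in SMD. Toluene raises the barrier by 1.1 kcal/mol in the conductor-like model and raises it by 2.1 kcal/mol in SMD. Acetonitrile leaves the barrier 0.8 kcal/mol above where toluene leaves it, both in the conductor-like model. By charge is meant the IAO charge. The labelled atoms are the carbonyl pair C4 and O2, the bridgeheads C3 and C8, and the ring carbons C5 and C9: at them C8-C4 and C3-C4 break, C8-C5 and C9-C3 rise to double bonds, C5-C9 drops to a single bond, and C4-O2 rises to a triple bond. Signs aside, the labelled atoms bear 0.44 e less charge at the transition state than at the reactant end of the path. In every 100 steps computed alike whose labelled atoms bear over 0.10 e less charge, signs aside, at the transition state, acetonitrile in the conductor-like model lowers the barrier in 31, raises it in 33 and leaves it about the same in 36: this step belongs to the 33 with the higher barrier; in SMD acetonitrile raises this step's barrier.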